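`[c:6]1([cH:5]ccc[c:9]1[Cl:3])-[c:2]1[cH:1]c(OC2CCNCC2)nc2c(-c3c(Cl)cccc3Cl)[n+]([O-])c[cH:10][c:4]12`

Look first at the neighbours of the bond C2-C6 in this compound: `[c:6]1([cH:5]ccc[c:9]1[Cl:3])-[c:2]1[cH:1]c(OC2CCNCC2)nc2c(-c3c(Cl)cccc3Cl)[n+]([O-])c[cH:10][c:4]12`. Around C2-C6, C1 bears a hydrogen, C4 belongs to a fused ring, C5 bears a hydrogen and C9 bears a chlorine. Both energies and geometries stem from OrbMol v2, a neural network potential.

Here is how I read the rest of the drawing. The core is a pair of fused six-membered rings, each holding a ring nitrogen. C2 and C4 belong to the ring whose nitrogen is bare, and C4 is a fusion carbon. The neighbouring ring carries an oxygen on its nitrogen and, on the carbon next to that nitrogen, a phenyl ring with a chlorine on each side of its attachment. That phenyl ring turns on a bond of its own, and I leave it aside in this note. One atom past C1, the bare-nitrogen ring carries a piperidine ring, joined through an ether oxygen. The hydrogen H1 sits on C1, H5 sits on C5, and H10 sits on the ring carbon bonded to C4. The chlorine Cl3 sits on C9.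

The motion is a turn around the bond between two aromatic rings, through the flat form. The drawing leaves several things open. How far do the rings lean apart at rest, and how far do they come together in the passage? Which edge goes by which? Which atoms meet on each edge? Does the bond between the rings stretch, and does the ring on C6 splay outward? What does the passage cost, and do the two ends lie level?

The twist of one ring against the other is about 70° before the turn, 9° at the transition state and about 70° after the turn. At the transition state C4 faces C5 and C1 faces C9. The torsion C4-C2-C6-C9 measures 169° at the saddle point. Where C4 passes C5, the nearest approach is H10···H5 at 1.64 Å. On the edge where C1 faces C9, the closest contact at the saddle point is H1···Cl3 at 2.24 Å. C2-C6 is 1.49 Å before the turn, 1.51 Å at the saddle and 1.49 Å after the turn. At the saddle point the angle C2-C6-C9 comes to 126°; it is 122° before the turn and 123° after the turn. The potential aims to copy ωB97M-V/def2-TZVPD.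

That leaves the cost of the passage. The zero is the starting minimum, in gas-phase electronic energy, save where noted. The turn takes a barrier of 20.7 kcal/mol in electronic energy. The barrier rests on a single initial conformer. The same turn carries 22.0 kcal/mol as the free energy of activation at 298 K (Grimme's treatment of low modes). The end minus the start comes to 0.0 kcal/mol in electronic energy, and the two count as level, and in free energy at 298 K, the end minus the start is 0.0 kcal/mol. A second flat form, C4 beside C9, was left out.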